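How far does the barrier of this step differ from one level of theory to another: `COC(=O)[c:7]1o[cH:2][cH:8][cH:3]1.Clc1ccccc1[CH:1]=[O:4]>>COC(=O)[C@:7]12O[C@H:2]([CH:8]=[CH:3]1)[C@H:1](c1ccccc1Cl)[O:4]2`?

Start with the ring of atoms in which the bonds change. At the saddle point the reacting atoms form a ring of six: C2, C8, C3 and C7 from the ester, with C1 and O4 from the aldehyde. The saddle point has the endo shape.

Now read the drawing around those atoms. The ester contains a five-membered ring with one oxygen in it. That oxygen links C7 and C2, and the ester group stands on C7. In the aldehyde, C1 carries O4, a hydrogen and a benzene ring, with a chlorine on the ring carbon next to the point of attachment.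

Two bonds form: C2-C1 and C7-O4. C1-O4 drops to a single bond. C8-C3 rises to a double bond, while C2-C8 and C3-C7 drop to single bonds. The oxygen of the five-membered ring stays bonded to C7 and C2, and in the product it bridges those two atoms.

The step drawn here, read from left to right, is a hetero-Diels-Alder reaction of a diene with a heterodienophile.

The saddle point and the minima on both sides were optimised at B3LYP-D3(BJ)/def2-SVP, and the other levels are single points on those structures. That leaves three questions open. What does each other level do to the barrier? How high is the barrier at each level? And what reaction energy goes with each of them?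

The setting, unless another is named: electronic energy, B3LYP-D3(BJ)/def2-SVP, the gas phase, with a barrier measured from the separated molecules. Begin with the basis set: going from B3LYP-D3(BJ)/def2-SVP to B3LYP-D3(BJ)/def2-TZVP//B3LYP-D3(BJ)/def2-SVP, in electronic energy in the gas phase, raises the barrier, counted from the separated molecules, by 3.7 kcal/mol. Now the other level: going from B3LYP-D3(BJ)/def2-SVP to ωB97X-D/def2-SVP//B3LYP-D3(BJ)/def2-SVP, in electronic energy in the gas phase, moves the barrier, counted from the separated molecules, by 0.1 kcal/mol: the two values count as about the same.

With those shifts in hand, we can turn to the heights themselves. Level after level on the same structures (the saddle point and the minima on both sides, from B3LYP-D3(BJ)/def2-SVP), the barrier in electronic energy above the separated molecules in the gas phase reads 25.3 kcal/mol at B3LYP-D3(BJ)/def2-SVP, 29.0 kcal/mol at B3LYP-D3(BJ)/def2-TZVP and 25.4 kcal/mol at ωB97X-D/def2-SVP.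

Now the two ends of the step. The calculation has a 13.0 kcal/mol reaction energy in electronic energy between the separate, relaxed molecules of the two sides at B3LYP-D3(BJ)/def2-SVP in the gas phase. Next stands a 17.3 kcal/mol reaction energy in electronic energy between the separate, relaxed molecules of the two sides at B3LYP-D3(BJ)/def2-TZVP//B3LYP-D3(BJ)/def2-SVP in the gas phase. The last entry is a 7.8 kcal/mol reaction energy in electronic energy between the separate, relaxed molecules of the two sides at ωB97X-D/def2-SVP//B3LYP-D3(BJ)/def2-SVP in the gas phase. Outside that comparison, for steps much like this one the more reliable ωB97M-V/def2-TZVP puts the reaction energy about 10 kcal/mol lower than B3LYP-D3(BJ)/def2-TZVP does, which would make it about +7 kcal/mol for this step. ωB97M-V/def2-TZVP also gives this step a barrier of 24.8 kcal/mol.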